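Question: what does exchanging the difluoromethyl group of the ketone in `Cl[C:7]([CH:8]=[C:10]=[O:9])=[O:4].C[C:5](CC(F)F)=[O:1]>>C[C@:5]1(CC(F)F)[O:4][C:7](Cl)=[CH:8][C:10](=[O:9])[O:1]1` for the methoxymethyl group in `Cl[C:7]([CH:8]=[C:10]=[O:9])=[O:4].COCC[C:5](C)=[O:1]>>COCC[C@:5]1(C)[O:4][C:7](Cl)=[CH:8][C:10](=[O:9])[O:1]1` do to the barrier and to the transition state?

The two ketones are `C[C:5](=[O:1])CC(F)F` and `COCC[C:5](C)=[O:1]`. In each, the carbonyl carbon C5 carries a methyl group and a methylene group, and the varied group stands on that methylene. It sits on no reacting atom and next to none: the methylene carbon stands between it and C5. The partner is the same in both, `Cl[C:7]([CH:8]=[C:10]=[O:9])=[O:4]`: C7 carries chlorine and O4, and C8 links C7 to the ketene carbon C10, which carries O9. Two bonds form, O4-C5 and C10-O1. C7-C8 rises to a double bond, and O4-C7, C8-C10 and C5-O1 each drop to a single bond. The product `C[C@@]1(CC(F)F)OC(=O)C=C(Cl)O1` has a six-membered ring.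

Three questions are open. How far does a change beyond the methylene reach into the barrier? Which new bond differs between the members, O4-C5 at the carbon bearing that methylene or C10-O1 at the ketone oxygen? Does the evenness of the bond changes differ?

Throughout, barriers are counted from the separated molecules; unless something else is named they are given in electronic energy, in the gas phase, at ωB97M-V/def2-TZVP//B3LYP-D3(BJ)/def2-SVP. In the calculation, going from the difluoromethyl member to the methoxymethyl member lowers the barrier in electronic energy above the separated molecules at ωB97M-V/def2-TZVP//B3LYP-D3(BJ)/def2-SVP in the gas phase by 1.3 kcal/mol, from 4.0 kcal/mol to 2.7 kcal/mol.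

Now the transition states, one bond at a time. The bond to ask about next is O4-C5, at the carbon bearing the methylene. How long is it in each member? O4-C5 at the transition state of the methoxymethyl member, 2.29 Å, is longer than that bond at the transition state of the difluoromethyl member, 2.22 Å. C10-O1 at the ketone oxygen is the other new bond. The optimised structures have C10-O1 at 1.75 Å at the transition state of the difluoromethyl member and C10-O1 at 1.72 Å at the transition state of the methoxymethyl member.

How far each bond has come is read from bond orders, and by bond order is meant the Wiberg bond order in the IAO basis, at B3LYP-D3(BJ)/def2-SVP. Which of the two new bonds has come further in each member? C10-O1 is further along than O4-C5 at the transition state of the difluoromethyl member, and at the transition state of the methoxymethyl member, C10-O1 is further along than O4-C5. Where on the path do the structures stand? The transition state is early in both members. How evenly do the two bonds change? The two members are about the same in the share of its change in bond order that O4-C5 has made and the share of its change in bond order that C10-O1 has made, all at the transition state.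

Where does the step end? As computed, the reaction energy in electronic energy between the separate, relaxed molecules of the two sides at ωB97M-V/def2-TZVP//B3LYP-D3(BJ)/def2-SVP in the gas phase for the difluoromethyl member, -19.0 kcal/mol, and that for the methoxymethyl member, -19.9 kcal/mol, are about the same. The calculation also has a second pair of barriers, and the barrier in electronic energy above the separated molecules at B3LYP-D3(BJ)/def2-SVP in the gas phase for the difluoromethyl member, -0.6 kcal/mol, is higher than that for the methoxymethyl member, -1.9 kcal/mol.

Does the O4-C5 distance at the transition state go along with the barrier in this pair?

In this pair the lower barrier in electronic energy above the separated molecules at ωB97M-V/def2-TZVP//B3LYP-D3(BJ)/def2-SVP in the gas phase goes with the longer O4-C5 distance at the transition state.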